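On seeing the structures, the forecaster thought of a single cyclic event in which a carbene carbon adds across a triple bond while a hydrogen shifts. The drawn reaction is `[H]/[O+:6]=[C-:3]\[OH:4].[H]/N=C(\N)[C:5]#[CH:2]>>[H]/N=C(\N)[C:5](=[CH2:2])[C:3](=[O:4])[OH:6]`. To fix the names, partner A is `[H]/[O+:6]=[C-:3]\[OH:4]`, which bears C3, O4, O6 and H4, and partner B is `[H]/N=C(\N)[C:5]#[CH:2]`, which bears C2 and C5.

What has to change can be read from the drawing. C3-C5 forms between the two molecules. C2-H4 forms at the terminal carbon of the alkyne, and O4-H4 breaks on the hydroxyl group that supplies the hydrogen. C5, C2, H4, O4 and C3 close a ring of five atoms at the saddle point, and O6 stays outside it.

How high should the barrier be? The forecaster reasoned that the two hydroxyl groups on C3 stabilise the carbene and that this should make the climb harder than for a bare carbene. It reasoned that the amidine group next to C5 would take up electron density as the new carbon-carbon bond grows. It also expected the cyclic arrangement to demand some reorganisation of the complex. From these points the forecaster concluded that the barrier would be moderate.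

Where on the path should the saddle point lie? The forecaster argued that turning a carbene and an alkyne into a carboxylic acid with a new double bond should release a great deal of energy. It expected the transition state to come early for that reason. The carbon-carbon contact would then still be long, and the forecaster pictured the hydrogen as only partly handed over.

Now the geometry of the saddle point. For the carbon-carbon contact the optimised structure has C3-C5 measuring 2.36 Å at the transition state, against C3-C5 measuring 1.50 Å at the product end of the path. On this distance, the blind forecast of 2.25 Å for C3-C5 at the transition state came out 0.11 Å too short, which counts as a hit.

The hydrogen comes next. The same structure shows C2-H4 measuring 1.56 Å and O4-H4 measuring 1.10 Å; at the start of the path the calculation has O4-H4 measuring 0.98 Å at the reactant end of the path. The blind forecast of 1.55 Å for C2-H4 at the transition state came out 0.01 Å too short, which counts as a hit.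

How far have the bonds come? A convention is needed here: bond orders are Wiberg bond orders in the IAO basis and charges are IAO charges, at B3LYP-D3(BJ)/def2-SVP. By this measure C3-C5 has covered 24% of the way to its product bond order at the transition state, and C2-H4 has covered 23% of the way to its product bond order. For the bond being given up, O4-H4 has covered 26% of the way to its product bond order. In the calculation on average the three forming and breaking bonds stand at 24% of their change in bond order. Regarding the place of the saddle point on the path, the blind forecast that the transition state would be early holds: this is an early transition state.

How do the changes unfold? The computed path answers that along the path the bonds change in one stage, and for the hydrogen transfer along the path O4-H4 and C2-H4 change together.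

Which way does charge move between the molecules? On the frontier orbitals, the gap from the HOMO of partner A to the LUMO of partner B at B3LYP-D3(BJ)/def2-SVP, 5.9 eV, is smaller than the gap from the HOMO of partner B to the LUMO of partner A at B3LYP-D3(BJ)/def2-SVP, 6.5 eV. At the saddle point itself partner A has given up 0.06 e of charge at the transition state.

What remains is the energy. For everything that comes now, energies are given in electronic energy at ωB97M-V/def2-TZVP//B3LYP-D3(BJ)/def2-SVP in the gas phase, unless something else is named, and a barrier is counted from the complex of the two partners. Across the whole step the calculation finds a reaction energy of -77.2 kcal/mol in electronic energy between the minima at the two ends of the path at ωB97M-V/def2-TZVP//B3LYP-D3(BJ)/def2-SVP in the gas phase. The climb to the saddle point comes out as a barrier in electronic energy above the complex of the two partners at ωB97M-V/def2-TZVP//B3LYP-D3(BJ)/def2-SVP in the gas phase that comes to 20.3 kcal/mol. Set against that value, the blind forecast of 22.0 kcal/mol for the barrier in electronic energy above the complex of the two partners at ωB97M-V/def2-TZVP//B3LYP-D3(BJ)/def2-SVP in the gas phase came out 1.7 kcal/mol too high, which counts as a hit.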